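I start with what is drawn. `C[C:2](=[O:9])N[N:7](C)[C:4]#N` and `C[N:7]([C:4]#N)N[CH:2]=[O:9]` share one skeleton. C2 is a carbonyl carbon, double-bonded to O9 and joined to a nitrogen that carries hydrogen. That nitrogen is joined to N7. N7 carries a methyl group and the cyano group, whose carbon is C4. The one difference sits on C2: the methyl member has a methyl group there, and the hydrogen member has hydrogen.

Now the step: `C[C:2](N[N:7](C)[C:4]#N)=[O:9]>>C[C:2]1([O:9][C:4]#N)N[N:7]1C`. I read two bonds forming, N7-C2 and C4-O9. One bond breaks, N7-C4. C2-O9 drops to a single bond. The cyano group moves from N7 to O9, and a ring of three atoms closes through C2, N7 and the nitrogen between them. At the transition state the reacting atoms form a ring of four atoms. The varied group stands right on C2, an atom that gains a bond.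

What should a methyl group on C2 do? The forecaster reasoned that it would donate electron density into the carbonyl and make C2 a weaker acceptor for N7. The forecaster expected C2 to be pyramidalizing at the transition state, with a methyl group there pressing on the ring nitrogens and the departing cyano group. The forecaster concluded that the hydrogen member would have the lower barrier and put a figure on the gap.

The level is ωB97M-V/def2-TZVP//B3LYP-D3(BJ)/def2-SVP in the gas phase and the energies are given in electronic energy, unless something else is named; a barrier is counted from the minimum at the reactant end of the path. The blind forecast that the hydrogen member would have the lower barrier does not hold: the barrier in electronic energy above the minimum at the reactant end of the path at ωB97M-V/def2-TZVP//B3LYP-D3(BJ)/def2-SVP in the gas phase for the methyl member, 74.2 kcal/mol, is lower than that for the hydrogen member, 75.9 kcal/mol. For the size, the blind forecast of 4.0 kcal/mol for the gap by which the hydrogen member would lie below the other, both barriers taken in electronic energy above the minimum at the reactant end of the path at ωB97M-V/def2-TZVP//B3LYP-D3(BJ)/def2-SVP in the gas phase, came out 5.7 kcal/mol too large. I write the effect of the one change down plainly: the barrier in electronic energy above the minimum at the reactant end of the path at ωB97M-V/def2-TZVP//B3LYP-D3(BJ)/def2-SVP in the gas phase of the methyl member lies 1.7 kcal/mol below that of the hydrogen member.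

Now I look inside each transition state. Charges are IAO charges and bond orders are Wiberg bond orders in the IAO basis, at B3LYP-D3(BJ)/def2-SVP. The group stands on C2. The bond to ask about is N7-C2. I take the methyl member. N7-C2 is further along than C4-O9 at the transition state of the methyl member, and at the transition state of the methyl member, N7-C4 is less advanced than N7-C2. The hydrogen member comes next. At the transition state of the hydrogen member, C4-O9 is less advanced than N7-C2, and at the transition state of the hydrogen member, N7-C2 is further along than N7-C4.

I set the two side by side. The two members are about the same in the share of its change in bond order that N7-C2 has made, the share of its change in bond order that C4-O9 has made, the share of its change in bond order that N7-C4 has made, the charge on O9, the charge on C4 and the charge on N7, all at the transition state. I turn to C2, the atom with the varied group. The charge on C2 at the transition state of the methyl member, 0.44 e, is more positive than that at the transition state of the hydrogen member, 0.30 e.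

Where on the path do these saddle points sit? The transition state is central in both members. The step ends at `CN1NC1(C)OC#N` and `CN1N[C@@H]1OC#N`. The reaction energy in electronic energy between the minima at the two ends of the path at ωB97M-V/def2-TZVP//B3LYP-D3(BJ)/def2-SVP in the gas phase for the hydrogen member, 34.3 kcal/mol, and that for the methyl member, 35.0 kcal/mol, are about the same.

One last pair of barriers remains. The calculation has an 80.5 kcal/mol barrier in electronic energy above the minimum at the reactant end of the path at B3LYP-D3(BJ)/def2-SVP in the gas phase for the methyl member, beside an 82.8 kcal/mol barrier in electronic energy above the minimum at the reactant end of the path at B3LYP-D3(BJ)/def2-SVP in the gas phase for the hydrogen member.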